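`F[C:6]F.C[C:3](C)=[CH:8]C1CCCC1>>C[C:3]1(C)[C:6](F)(F)[C@H:8]1C1CCCC1`

`F[C:6]F.C[C:3](C)=[CH:8]c1ccoc1>>C[C:3]1(C)[C:6](F)(F)[C@H:8]1c1ccoc1`

One class holds both reactions shown: taken from left to right as drawn, either one is an addition of a singlet carbene to an alkene (cyclopropanation).

One swap separates the two structures: the cyclopentyl member has a cyclopentyl group on C8, and the 3-furyl member has a 3-furyl group there, bonded through a ring carbon with no bond to the oxygen. Left-hand side, both members: two separate molecules. One is the carbene, C6 with its two fluorines. The other is the alkene, with C3, carrying two methyl groups, double-bonded to C8, which carries one hydrogen and the varied group. Right-hand side: a single molecule, built on a three-membered ring. Note for later: the ring atoms are C3, C6 and C8, with C6 now bonded to both of the others. New on the right-hand side are C6-C3 and C6-C8, the two bonds that form. C3-C8 drops to a single bond and remains as a ring edge. Nothing breaks outright. Where the swapped group sits: directly on C8, an atom whose bonds change, on both sides of each reaction. On the left it hangs on an alkene carbon, on the right on a ring carbon bonded to C3 and C6.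

A reaction energy is, for both members, the difference between the separate, relaxed molecules of the two sides, left-hand side subtracted from right-hand side; which member has the lower, that is the more negative, reaction energy is said only for differences above 1.0 kcal/mol; only the medium changes; the reaction energies stay electronic and at B3LYP-D3(BJ)/def2-SVP; structures are not part of the comparison: reactants and products are the gas-phase ones in both media.

In the gas phase, -56.5 kcal/mol is computed as the reaction energy of the cyclopentyl member, -54.0 kcal/mol as that of the 3-furyl member: a difference of 2.5 kcal/mol, and the cyclopentyl member lies lower.

In a conductor-like polarizable continuum model of acetonitrile the cyclopentyl member shows a reaction energy of -56.4 kcal/mol, the 3-furyl member one of -53.1 kcal/mol, so that the cyclopentyl member lies 3.3 kcal/mol lower.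

Run the 3-furyl member's reaction forwards and the cyclopentyl member's backwards, on paper: the energy of that exchange is the 3-furyl member's reaction energy less the cyclopentyl member's.

The step from the gas phase to the conductor-like model of acetonitrile changes the reaction energy of the cyclopentyl member by +0.1 kcal/mol and that of the 3-furyl member by +0.9 kcal/mol; the difference reads +2.5 kcal/mol in the gas phase and +3.3 kcal/mol in the conductor-like model of acetonitrile and so changes by 0.8 kcal/mol.

From 78 reactions of this class 106 pairs were formed and counted: 0.2 kcal/mol is the median size of a difference's change, 0.4 kcal/mol that of a reaction energy's shift; in eight pairs out of ten the change is 0.5 kcal/mol or less; 65 pairs can be ranked in the gas phase, and in the conductor-like model of acetonitrile the ranking is unchanged in 64, reversed in none and lost, as too close, in 1; this pair was itself counted.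

On a further pair from this class, the difference in the gas phase is kept as the estimate in the conductor-like model of acetonitrile, with 0.5 kcal/mol either way covering eight cases out of ten; the ranking is kept in 64 of 65 ranked pairs; for a single reaction energy the median shift is 0.4 kcal/mol, two times the difference's 0.2 kcal/mol or more; what is measured is the change of medium, not the error of the continuum model.

Carried over unchanged, this pair's difference would be off by 0.8 kcal/mol, outside the 0.5 kcal/mol allowed; the ranking is the same both times: the cyclopentyl member lies lower in the gas phase and in the conductor-like model of acetonitrile.

How often such an estimate holds was counted on some computed cases of the class; for further cases it may hold less often.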